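Which bonds have to be made and broken here? Read them off the drawing: `C[C:8]([CH:7]=[CH2:3])=[CH2:1].O=C1C=CC(=O)[CH:6]=[C:2]1Br>>C[C:8]1=[CH:7][CH2:3][C@H:6]2C(=O)C=CC(=O)[C@@:2]2(Br)[CH2:1]1`. Two new bonds form, C3-C6 and C1-C2. The other changes are in bond order: C3-C7 drops to a single bond, C8-C1 drops to a single bond, C6-C2 drops to a single bond, and C7-C8 rises to a double bond. What do these atoms carry? C8 bears the methyl group, and C2 bears the bromine, in a six-membered ring with two carbonyl groups. C1, C2, C6, C3, C7 and C8 make up the new six-membered ring of the product.

As drawn, from left to right, this step is a Diels-Alder reaction.

What does the calculation locate between the two sides? It locates a saddle point, and there the reacting atoms form a ring of six atoms. The shape is endo: the rest of the dienophile's ring, the ring that holds C6 and C2, points towards the diene's two inner carbons, C7 and C8. That saddle point and the minima on both sides were optimised at B3LYP-D3(BJ)/def2-SVP in the gas phase. Every other level you meet here is a single point on those geometries.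

How high is the barrier at each level? What reaction energy does each level give? Read every energy as electronic energy at B3LYP-D3(BJ)/def2-SVP in the gas phase unless the sentence names something else, and every barrier as measured from the separated molecules.

Start with the geometry's own level, where the calculation gives a 7.0 kcal/mol barrier at B3LYP-D3(BJ)/def2-SVP in the gas phase, in electronic energy, above the separated molecules. For the whole step you have a reaction energy of -46.3 kcal/mol at B3LYP-D3(BJ)/def2-SVP in the gas phase, in electronic energy, between the separate, relaxed molecules of the two sides.

Next, keep the functional and change the basis set. On those geometries you get a 10.9 kcal/mol barrier at B3LYP-D3(BJ)/def2-TZVP//B3LYP-D3(BJ)/def2-SVP in the gas phase, in electronic energy, above the separated molecules. For the whole step you now have a reaction energy of -38.2 kcal/mol at B3LYP-D3(BJ)/def2-TZVP//B3LYP-D3(BJ)/def2-SVP in the gas phase, in electronic energy, between the separate, relaxed molecules of the two sides. What is the shift? In electronic energy in the gas phase, the change from B3LYP-D3(BJ)/def2-SVP to B3LYP-D3(BJ)/def2-TZVP//B3LYP-D3(BJ)/def2-SVP raises the barrier, counted from the separated molecules, by 3.9 kcal/mol.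

Finally, change functional and basis set alike. On the same geometries you now get a 20.5 kcal/mol barrier at B3LYP/6-31G(d)//B3LYP-D3(BJ)/def2-SVP in the gas phase, in electronic energy, above the separated molecules. For the whole step you find a reaction energy of -34.2 kcal/mol at B3LYP/6-31G(d)//B3LYP-D3(BJ)/def2-SVP in the gas phase, in electronic energy, between the separate, relaxed molecules of the two sides. And the shift this time? In electronic energy in the gas phase, the change from B3LYP-D3(BJ)/def2-SVP to B3LYP/6-31G(d)//B3LYP-D3(BJ)/def2-SVP raises the barrier, counted from the separated molecules, by 13.5 kcal/mol. Outside that comparison, ωB97M-V/def2-TZVP, which benchmarks usually find more accurate, gives this step a barrier of 13.5 kcal/mol and a reaction energy of -47.7 kcal/mol on the same geometries.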